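Look at the bonds in `N(C(=O)c1[c:7]([O-:4])c(Br)cc(F)c1OC)C[C@@H]1CCCN1CC.[Br:8][CH2:6]C=C>>Fc1c(OC)c([c:7](c(Br)c1)[O:4][CH2:6]C=C)C(NC[C@@H]1CCCN1CC)=O.[Br-:8]`: O4-C6 forms and C6-Br8 breaks. In the substrate O4 carries the negative charge and sits on the ring carbon C7. C6 is the methylene carbon of the allyl bromide, bonded to Br8 and to the vinyl group. In the product O4 bridges C7 and C6, and Br8 stands alone as bromide. The amide, the bromine, fluorine and methoxy substituents on the benzene ring and the saturated five-membered ring with its nitrogen appear on both sides as drawn.

The drawing shows a substitution of halide by an aryloxide.

How high is the climb to the saddle point of this step? And which number deserves the name barrier, when one saddle point can be quoted in several kinds of energy and from two zeros?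

For the numbers, gas-phase electronic energy is meant, counted from the separate molecules, where nothing else is named. The neural network potential OrbMol v2 produced both geometries and energies. The step has a barrier that comes to 4.7 kcal/mol in electronic energy above the separate molecules. The path was traced from one starting conformer.

The treatment of low modes after Grimme gives each vibration an entropy between that of a harmonic oscillator and that of a free rotor, closer to the rotor the softer the vibration, and leaves zero-point energy and enthalpy harmonic. The barrier from the separate molecules climbs by 14.8 kcal/mol when free energy (low modes after Grimme, 298 K, 1 atm) replaces electronic energy. The same saddle point carries a barrier that comes to 19.5 kcal/mol in free energy above the separate molecules.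

From where is the barrier counted? Two zeros are open for this pair: the molecules apart, or the two partners lying together in one minimum. The electronic barrier is 14.2 kcal/mol higher from the complex of both partners than from the separated molecules. The saddle point then shows a barrier that comes to 18.9 kcal/mol in electronic energy above the complex of the two partners. Beside it stands a barrier that comes to 19.0 kcal/mol in free energy above the complex of the two partners. The potential imitates ωB97M-V in def2-TZVPD.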